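The first question for the forecaster was how high the barrier would sit and what the transition state would look like. The reaction as drawn is `C[CH:8]=[N+:4]=[N-:1].CC(=O)N[C:2](C)=[CH2:9]>>CC(=O)N[C@@:2]1(C)[N:1]=[N:4][C@@H:8](C)[CH2:9]1`. As drawn, from left to right, this step is a 1,3-dipolar cycloaddition of a diazo compound to an alkene. Partner A is `C[CH:8]=[N+:4]=[N-:1]`, which bears N1, N4 and C8, and partner B is `[CH2:9]=[C:2](C)NC(C)=O`, which bears C2 and C9.

Two bonds form: C8-C9 joins the carbon end of partner A to the methylene end of partner B, and N1-C2 joins the terminal nitrogen to the carbon bearing the methyl group and the acetamido nitrogen. A five-membered ring closes through C2, N1, N4, C8 and C9. C8-N4 and C9-C2 each drop to a single bond. In the product, C8 keeps its methyl group and a hydrogen, C9 is a ring methylene, and N1 and N4 share a double bond. C2 ends up with no hydrogen: it bears the methyl group, the amide nitrogen, N1 and C9.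

The forecaster reasoned that partner A would be a nucleophilic dipole with its highest filled orbital at the carbon end. It reasoned that the acetamido nitrogen would push electrons through C2 and make C9 the nucleophilic end of partner B. The forecaster expected little gain from donor-acceptor mixing between two nucleophilic carbons. A barrier above that of a diazo compound adding to a simple or electron-poor alkene should follow. The forecaster expected C8-C9 to be the shorter forming bond because C9 would be an open methylene and C8 the polarizable carbon end of the dipole. N1-C2 was expected to be the longer one because the forecaster mistook C2, bearing a methyl group and an amide nitrogen, for the least electrophilic site, though in an enamide that carbon is the more electrophilic end of the alkene. The forecaster concluded from these distances and the expected barrier that the transition state would be central.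

What follows is free energy (low modes after Grimme, 1 atm) at ωB97M-V/def2-TZVP on geometries from B3LYP-D3(BJ)/def2-SVP in the gas phase, with each barrier counted from the complex of the two partners, wherever nothing else is named. Between the two ends of the step, the path runs in one stage. The barrier in free energy (low modes after Grimme, 1 atm) above the complex of the two partners in the gas phase, always with the saddle point and the minima on both sides as optimised at B3LYP-D3(BJ)/def2-SVP, comes to 20.8 kcal/mol at B3LYP-D3(BJ)/def2-SVP, 21.9 kcal/mol at B3LYP/6-31G(d), 19.4 kcal/mol at B3LYP-D3(BJ)/6-31G(d), 20.0 kcal/mol at PBE0-D3(BJ)/def2-TZVP and 22.7 kcal/mol at ωB97M-V/def2-TZVP. The blind forecast of 25.0 kcal/mol for the barrier in free energy (low modes after Grimme, 1 atm) above the complex of the two partners at ωB97M-V/def2-TZVP//B3LYP-D3(BJ)/def2-SVP in the gas phase came out 2.3 kcal/mol too high. The path ends at the ring product, and the calculation assigns the whole step a reaction energy that comes to -30.2 kcal/mol between the minima at the two ends of the path, in free energy (low modes after Grimme, 1 atm) at ωB97M-V/def2-TZVP//B3LYP-D3(BJ)/def2-SVP in the gas phase.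

Two continuum models of acetonitrile and toluene offer a test of the medium. For the first of these media, the barrier, counted from the complex of the two partners, moves by 0.4 kcal/mol on the way from the gas phase into the SMD (solvation model based on density) continuum model of acetonitrile, at B3LYP-D3(BJ)/def2-SVP, in electronic energy: the two values count as about the same. For the second, the barrier, counted from the complex of the two partners, moves by 0.4 kcal/mol on the way from the gas phase into the SMD (solvation model based on density) continuum model of toluene, at B3LYP-D3(BJ)/def2-SVP, in electronic energy: the two values count as about the same.

The frontier orbitals come next. Partner A has the HOMO of partner A at -5.7 eV at B3LYP-D3(BJ)/def2-SVP and the LUMO of partner A at -1.2 eV at B3LYP-D3(BJ)/def2-SVP. Partner B has the HOMO of partner B at -6.1 eV at B3LYP-D3(BJ)/def2-SVP and the LUMO of partner B at -0.1 eV at B3LYP-D3(BJ)/def2-SVP. Across the pair, the gap from the HOMO of partner A to the LUMO of partner B at B3LYP-D3(BJ)/def2-SVP, 5.6 eV, is larger than the gap from the HOMO of partner B to the LUMO of partner A at B3LYP-D3(BJ)/def2-SVP, 4.9 eV.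

The transition state itself follows, and its optimised structure has C8-C9 at 2.21 Å at the transition state. The forecast of 2.22 Å for C8-C9 came out 0.01 Å too long, which counts as a hit. The second forming bond appears with N1-C2 at 2.37 Å. The forecast of 2.60 Å for N1-C2 came out 0.23 Å too long. In the ring, the same two bonds measure C8-C9 at 1.54 Å at the product end of the path and N1-C2 at 1.52 Å.

For the electronic structure of the transition state, the bond orders are of Wiberg's kind, in the IAO basis and the charges are IAO charges, at B3LYP-D3(BJ)/def2-SVP. The forming bonds show a C8-C9 bond order of 0.36 at the transition state and an N1-C2 bond order of 0.24. Among the bonds already present in the partners, the calculation finds a C8-N4 bond order of 1.28, a C9-C2 bond order of 1.53 and an N4-N1 bond order of 2.25. Between the partners, partner A has given up 0.06 e of charge at the transition state, and partner B has taken up 0.06 e of charge at the transition state.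

How far have the forming bonds come? C8-C9 has made 36% of its change in bond order at the transition state, and N1-C2 has made 26% of its change in bond order. On average the two forming bonds stand at 31% of their change in bond order. The blind forecast that the transition state would be central does not hold: the saddle point is early.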